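`CC(=O)C[C@:8]1([N:3](C)C)[N:2]=[N:9]1`

Of the bonds C8-N2, C8-N9 and N2-N9, which have to be made and which have to be broken in `CC(=O)C[C@:8]1([N:3](C)C)[N:2]=[N:9]1>>CC(=O)C[C:8][N:3](C)C.[N:2]#[N:9]`? As drawn, from left to right, this step is a loss of dinitrogen from a diazirine to a carbene. The left side is one molecule, `CC(=O)C[C:8]1([N:3](C)C)[N:2]=[N:9]1`. Its ring has three atoms, C8, N2 and N9, with a double bond drawn between the two nitrogens. N2 and N9 carry nothing beyond their ring bonds. C8 carries two groups outside the ring: a dimethylamino group, bonded through N3, and a methylene carbon that leads on to a ketone carbonyl bearing a methyl group. The right side is two molecules. One is the carbene `CC(=O)C[C:8][N:3](C)C`, in which C8 has two bonds left, one to N3 and one to the methylene carbon. The other is dinitrogen, `[N:2]#[N:9]`, made of N2 and N9 alone. Two bonds break: C8-N2 is lost and C8-N9 is lost, and both ring nitrogens leave C8. No pair of atoms that stand apart in the reactant is joined in the products. N2-N9, drawn double in the ring, is drawn triple in dinitrogen. One set of geometries, optimised at B3LYP-D3(BJ)/def2-SVP, serves both levels; a reaction energy is the difference between the separate, relaxed molecules of the two sides; the energies are electronic, in the gas phase. This step's reaction energy is -20.2 kcal/mol at M06-2X/def2-TZVP and -21.7 kcal/mol at ωB97M-V/def2-TZVP: a shift of -1.5 kcal/mol. Among the 107 steps counted for this class, the shift has a median of -2.6 kcal/mol, eight of ten from -2.9 kcal/mol to -1.8 kcal/mol; among those counted, this step lies over that span. For a further step of this class, its reaction energy at M06-2X/def2-TZVP less 2.6 kcal/mol stands for the one at ωB97M-V/def2-TZVP, allowing 0.8 kcal/mol (how far that span reaches from its median); the margin is on the shift between the two levels alone, not on how accurate either level is. For this step the rule yields -20.2 kcal/mol less 2.6 kcal/mol, that is -22.8 kcal/mol, against -21.7 kcal/mol at ωB97M-V/def2-TZVP, 1.1 kcal/mol away, outside the margin.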